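`C[C:8]([CH:5]=[CH2:4])=[CH2:9].CN(C)C(=O)[CH:1]=[CH2:6]`

Both reactions start from the diene `[CH2:4]=[CH:5][C:8](=[CH2:9])C`, which has a methyl group on C8. Its partner is an alkene with one group on C1: the dimethylcarbamoyl group in `[CH2:6]=[CH:1]C(=O)N(C)C` and the nitro group in `[CH2:6]=[CH:1][N+](=O)[O-]`. That group thus stands directly on an atom that gains a bond, while C6, the other end of the alkene, is a bare methylene end. Two bonds form, C4-C1 and C9-C6, and a six-membered ring closes. C5-C8 rises to a double bond, while C4-C5, C8-C9 and C1-C6 each drop to a single bond. The products are `C[C:8]1=[CH:5][CH2:4][C@H:1](C(=O)N(C)C)[CH2:6][CH2:9]1` and `C[C:8]1=[CH:5][CH2:4][C@H:1]([N+](=O)[O-])[CH2:6][CH2:9]1`, with the group on C1 of the new ring and the methyl group on C8.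

From these structures the forecaster reasoned that the nitro group would pull strongly on the alkene. The forecaster judged that the amide nitrogen would feed its lone pair into the carbonyl and blunt the pull of the dimethylcarbamoyl group. The forecaster expected the nitro member to have the lower barrier. The forecaster guessed a value for the gap as well.

The level is ωB97M-V/def2-TZVP//B3LYP-D3(BJ)/def2-SVP in the gas phase and the energies are given in electronic energy, unless something else is named; a barrier is counted from the separated molecules. The blind forecast that the nitro member would have the lower barrier holds: the barrier in electronic energy above the separated molecules at ωB97M-V/def2-TZVP//B3LYP-D3(BJ)/def2-SVP in the gas phase for the nitro member, 14.5 kcal/mol, is lower than that for the dimethylcarbamoyl member, 16.4 kcal/mol. Set side by side, the barrier in electronic energy above the separated molecules at ωB97M-V/def2-TZVP//B3LYP-D3(BJ)/def2-SVP in the gas phase of the nitro member lies 1.9 kcal/mol below that of the dimethylcarbamoyl member. Concerning the size of that gap, the blind forecast of 6.0 kcal/mol for the gap by which the nitro member would lie below the other, both barriers taken in electronic energy above the separated molecules at ωB97M-V/def2-TZVP//B3LYP-D3(BJ)/def2-SVP in the gas phase, came out 4.1 kcal/mol too large.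

Now the transition state of each member. By bond order is meant the Wiberg bond order in the IAO basis, by charge the IAO charge, at B3LYP-D3(BJ)/def2-SVP. The group stands on C1, one end of the forming bond C4-C1. The next bond to ask about is therefore C4-C1, and with it the second new bond, C9-C6. In the optimised structures, C9-C6 at the transition state of the dimethylcarbamoyl member, 2.08 Å, is shorter than C4-C1, 2.47 Å, and C9-C6 at the transition state of the nitro member, 2.10 Å, is shorter than C4-C1, 2.49 Å. As for progress along each bond, at the transition state of the dimethylcarbamoyl member, C9-C6 is further along than C4-C1. In the other partner's case, at the transition state of the nitro member, C4-C1 is less advanced than C9-C6. On the position along the path, the transition state is early in both members. The two members are about the same in the C4-C1 distance, the C9-C6 distance, the charge on C4, the charge on C9 and the charge on C6, all at the transition state. At C1, the atom that bears the group, the charge on C1 at the transition state of the nitro member, -0.13 e, is more positive than that at the transition state of the dimethylcarbamoyl member, -0.21 e. For the end of the step, the reaction energy in electronic energy between the separate, relaxed molecules of the two sides at ωB97M-V/def2-TZVP//B3LYP-D3(BJ)/def2-SVP in the gas phase for the nitro member, -51.3 kcal/mol, is lower than that for the dimethylcarbamoyl member, -47.7 kcal/mol. Finally, the barrier in electronic energy above the separated molecules at B3LYP-D3(BJ)/def2-SVP in the gas phase for the dimethylcarbamoyl member, 9.1 kcal/mol, is higher than that for the nitro member, 6.9 kcal/mol.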